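I start from the drawing: `COc1ccccc1-n1n[c:5]([CH:7]2[CH2:1][CH2:3][N:6](S(C)(=O)=O)[CH2:2][CH2:4]2)cc1-c1ccc2c(ccn2C)c1`. At the far end I see a benzene ring with a methoxy group beside its point of attachment. That ring hangs on a pyrazole nitrogen. The adjacent pyrazole carbon carries an indole, with a methyl group on the indole nitrogen. I keep walking round the pyrazole and reach C5. C5 is bonded to C7, and there the saturated part begins. Behind both energies and geometries stands the neural network potential OrbMol v2. I trace the saturated ring by its labels: C7, C1, C3, N6, C2, C4, and back to C7. It is a piperidine, with N6 opposite C7. N6 carries a methanesulfonyl group. Through C5, the whole aromatic arm hangs on C7. No bond forms or breaks here, and start and end share a drawing. The atoms C4-C2-N6-C3-C1-C7 are the ones that move. The motion is a piperidine ring passing out of its chair. The drawing leaves several things open. Which chair do I begin from, and how does C5 stand on C7? The chair is the one in which C5 on C7 is axial. The path starts from this chair, which need not be the lower one. Where does the ring go from there? From the chair the ring moves to a twist-boat. How deep is the ring's pucker along the way? At the top the ring's puckering amplitude comes to 0.61 Å; it is 0.57 Å in the chair and 0.74 Å in the twist-boat. And what does N6, with its sulfonyl group, do? At the top the total of the bond angles around N6 comes to 360°; it is about 345° in the chair and about 360° in the twist-boat. Now I want the cost. Gas-phase electronic energy is meant, measured from the starting minimum, where nothing else is named. The path asks for a climb of 4.4 kcal/mol in electronic energy to the saddle point, with 5.1 kcal/mol as the free energy of activation at 298 K (low modes treated after Grimme) beside it. The barrier rests on a single initial conformer. The step ends 2.7 kcal/mol above its start in electronic energy. In free energy at 298 K, end minus start is 3.3 kcal/mol. I also note a return barrier of 1.7 kcal/mol in electronic energy. The potential aims to copy ωB97M-V/def2-TZVPD. That completes my walk, from the methoxy group to the piperidine. This is the first leg of a ring inversion; the way on to the other chair was not computed.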